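`C[N:3]1[C:9](=[O:1])[C:4](=O)[C:2](Cl)=[C:6]1c1ncco1`

The reactant is a five-membered ring of one nitrogen and four carbons. N3 carries a methyl group and is bonded to C9 and to C6. C9 carries the carbonyl oxygen O1 and is bonded to C4, which carries a second carbonyl oxygen. C2 bears chlorine and stands next to C4. C6 bears a second five-membered ring, which holds one nitrogen and one oxygen, and C2 and C6 are joined by the double bond of the first ring. The step as drawn is `C[N:3]1[C:9](=[O:1])[C:4](=O)[C:2](Cl)=[C:6]1c1ncco1>>C/[N:3]=[C:6](\c1ncco1)[C:2](Cl)=[C:4]=O.[C-:9]#[O+:1]`. The step drawn here, read from left to right, is a loss of carbon monoxide from a pyrrole-2,3-dione to an imidoylketene.

Two bonds break, N3-C9 and C9-C4, and C9 leaves with O1 as carbon monoxide. In the open chain N3-C6 rises to a double bond, C4-C2 rises to a double bond, and C2-C6 drops to a single bond; in the carbon monoxide C9-O1 rises to a triple bond.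

The forecaster reasoned that a bond between two carbonyl carbons would be the weak link of the ring. It argued that the nitrogen lone pair would stiffen N3-C9 as an amide bond. The forecaster expected C9-C4 to break ahead of N3-C9. The forecaster concluded that the transition state would lie midway in geometry, with one bond broken and the other intact. N3-C9 would then let go in an easier second phase, and the path should run in two stages through one transition state. The forecaster reasoned that the barrier would come from a ring bond lost before any gain from the fragments.

The path can now be followed from the reactant end. Unless something else is named, barriers are counted from the minimum at the reactant end of the path and given in electronic energy, in the gas phase, at B3LYP-D3(BJ)/def2-SVP. Charges are IAO charges and bond orders are Wiberg bond orders in the IAO basis. For N3-C9 and C9-C4, the point at 2% of the stretch of the path in which the bonds change has an electronic energy at B3LYP-D3(BJ)/def2-SVP in the gas phase of 13.1 kcal/mol above the minimum at the reactant end of the path, with 1.42 Å for N3-C9 (bond order 1.08), 1.69 Å for C9-C4 (0.79). Turning again to N3-C9 and C9-C4, the point at 50% of that stretch has an energy of 52.0 kcal/mol, with 2.05 Å for N3-C9 (bond order 0.35), 2.13 Å for C9-C4 (0.35). The path goes on beyond the point at 50% of that stretch: the energy there is still 7.0 kcal/mol above the minimum at the product end of the path. The calculation gives a reaction energy of 45.0 kcal/mol at B3LYP-D3(BJ)/def2-SVP in the gas phase, in electronic energy, between the minima at the two ends of the path.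

Where does the transition state lie? The transition state is reached at 60% of the stretch of the path in which the bonds change. The blind forecast that the transition state would be central does not hold: at the transition state the two breaking bonds stand, on average, at 76% of their change in bond order; under 40% counts as early and over 60% as late, so it is late; the per cent of the stretch measures something else, the place on the way.

How high is the transition state? The climb comes out as a 48.3 kcal/mol barrier at ωB97M-V/def2-TZVP//B3LYP-D3(BJ)/def2-SVP in the gas phase, in electronic energy, above the minimum at the reactant end of the path. On the path itself the computed climb is a 52.7 kcal/mol barrier at B3LYP-D3(BJ)/def2-SVP in the gas phase, in electronic energy, above the minimum at the reactant end of the path. The blind forecast of 38.0 kcal/mol for the barrier in electronic energy above the minimum at the reactant end of the path at B3LYP-D3(BJ)/def2-SVP in the gas phase came out 14.7 kcal/mol too low.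

Do N3-C9 and C9-C4 change together or one after the other? The blind forecast that C9-C4 would change before N3-C9 along the path is one that the following numbers lean against: they put N3-C9 ahead, though not by enough on every measure for a firm call. N3-C9 reaches half of its change at 35% of the stretch of the path in which the bonds change, and C9-C4 reaches half of its change at 44% of that stretch. Concerning the course of the path, the blind forecast that the path would run in two stages does not hold: the path has a single stage. This step's reaction energy is better taken from ωB97M-V/def2-TZVP, which on the same geometries gives +34.7 kcal/mol.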